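`C[CH:7]=[O:3].[H]/N=C(\N)C[CH:1]=C`

How far apart do the two barriers of this step lie, and what margin do I keep on a further step like it?

The ring in which the bonds change has four atoms at the saddle point, C1, H1, O3 and C7, and the reaction as drawn is `C[CH:7]=[O:3].[H]/N=C(\N)C[CH:1]=C>>[H]/N=C(\N)C[C:1](=C)[CH:7](C)[OH:3]`. A carbon-carbon bond forms, a hydrogen-oxygen bond forms, a carbon-hydrogen bond breaks and a carbon-oxygen double bond becomes a single bond: this pattern the step shares with the other members of its class, steps that start from two molecules, all from a public data set, all recomputed at one level. In the steps of one class the same bonds change and the same ones share an atom; the members have at most 10 non-hydrogen atoms.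

Take the two molecules in turn. One is acetaldehyde, `C[CH:7]=[O:3]`. Its carbonyl carbon C7 bears a methyl group and a hydrogen, and O3 is its carbonyl oxygen. The other is the amidine `[H]/N=C(\N)C[CH:1]=C`. Its amidine carbon bears an amino group and a doubly bonded nitrogen with one hydrogen on it, and a methylene group joins that carbon to C1. C1 is the inner carbon of a terminal alkene: it bears H1 and has a double bond to a methylene end.

C7-C1 forms and joins the two molecules. O3-H1 forms at the carbonyl oxygen, and C1-H1 breaks at the alkene carbon. C7-O3 drops to a single bond. The product is `[H]/N=C(\N)C[C:1](=C)[CH:7](C)[OH:3]`: C7 now bears a hydroxyl group, made of O3 and the former H1, beside its methyl group and hydrogen, and C1 bears C7 where it bore H1.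

The two barriers are taken from the separated molecules; one level serves throughout, B3LYP-D3(BJ)/def2-SVP, for geometries and harmonic frequencies too; free energies are for ideal gases at 1 atm each, 298.15 K; in this class two molecules meet at the saddle point. To reach a free energy of activation the electronic barrier is corrected for zero-point energy, for thermal enthalpy and, through minus the temperature times its change, for entropy. The electronic barrier of this step, 69.8 kcal/mol, becomes 78.9 kcal/mol in free energy: the correction amounts to +9.1 kcal/mol. Two molecules become one unit at the saddle point, so free motion turns into vibration: the entropy term alone comes to +11.3 kcal/mol. Four in five of 86 counted steps of the class show a correction from +7.4 kcal/mol to +10.7 kcal/mol, median +9.3 kcal/mol; this step's correction lies inside that range. A margin of 1.9 kcal/mol around the electronic barrier plus 9.3 kcal/mol took in at least four in five of these steps: keep it for a further step. Applied here the rule yields 79.1 kcal/mol, the calculation 78.9 kcal/mol; that leaves 0.2 kcal/mol, which is inside the margin.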